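Look at what sits on the reacting atoms in this reaction: `C/[N:3]=[N+:9](\C)[N-:1]C(=O)C(F)F.FC(F)[C:7]#[CH:5]>>C[N:3]1[N:9](C)[N:1](C(=O)C(F)F)[C:7](C(F)F)=[CH:5]1`. What do you see on the three nitrogens of `C/[N:3]=[N+:9](\C)[N-:1]C(=O)C(F)F`? N3 carries a methyl group and is joined to N9 by a double bond. N9, the central nitrogen, carries a methyl group of its own and a formal positive charge. N1, at the other end of the chain, carries a formal negative charge and is bonded to a carbonyl carbon, and that carbonyl carbon in turn bears a difluoromethyl group. So the two ends of the chain differ: a methyl group on N3, an acyl group on N1. And the partner, `FC(F)[C:7]#[CH:5]`? Its two carbons are joined by a triple bond. C7 carries a difluoromethyl group, and C5 carries a hydrogen atom and nothing else. You meet the difluoromethyl group twice, then: directly on C7, and one carbon away from N1, on the carbonyl carbon.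

As drawn, from left to right, this step is a 1,3-dipolar cycloaddition of an azimine to an alkyne.

What changes between the two sides? Two new bonds form, N3-C5 and N1-C7. Read them off the labels: N3, the end with the methyl group, bonds to C5, the carbon with the hydrogen atom, and N1, the end with the acyl group, bonds to C7, the carbon with the difluoromethyl group. As drawn, no bond breaks. N3-N9 drops to a single bond. C5-C7 drops to a double bond. N9-N1 is drawn as a single bond on both sides of the arrow, and the formal charges on N9 and N1 are gone in the product.

What does that product look like? `C[N:3]1[N:9](C)[N:1](C(=O)C(F)F)[C:7](C(F)F)=[CH:5]1` is a ring of five atoms, three nitrogens in a row and two carbons, joined in the order N3, N9, N1, C7, C5 and back to N3. N3 and N9 still carry their methyl groups, N1 its acyl group, C7 its difluoromethyl group and C5 its hydrogen atom. At the saddle point the reacting atoms form a ring of five atoms.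

How far a bond has come means the share that it has made of its change in Wiberg bond order between the path's two ends; energies are electronic, at B3LYP-D3(BJ)/def2-SVP, in the gas phase, counted from the complex of the two partners. 12.1 kcal/mol up to the saddle point, -59.9 kcal/mol from end to end of the path. The saddle point has N3-C5 at 2.08 Å (bond order 0.37) and N1-C7 at 2.22 Å (bond order 0.27). On the mean the two forming bonds have come 30% of their way at the saddle point; the 158 steps of its class computed alike show a median of 30%, eight of ten between 28% and 32%: this step lies inside that span. These steps split at their median reaction energy, -51.5 kcal/mol: the more downhill half has its saddle points at a median of 29%, the other half at 30%: in this class the two halves do not part clearly; this step is of the more downhill half. Three classes, computed alike and ordered by their median reaction energies, each with that median and, behind it, the median of how far the bonds have come at its saddle points: this step's own class, 158 steps: -51.5 kcal/mol, 30%; 434 steps of the kind a 1,3-dipolar cycloaddition of an azide to an alkene: -21.0 kcal/mol, 35%; 158 steps of the kind a loss of carbon monoxide from a furan-2,3-dione to an alpha-oxoketene: +18.8 kcal/mol, 69%.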